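In `C[N:1]=[N+:9]=[N-:6].FC(F)(F)[C:5]#[N:7]>>C[n:1]1[n:9][n:6][n:7][c:5]1C(F)(F)F`, a methyl group sits on N1, one end of the azide chain, and a trifluoromethyl group sits on C5, the carbon of the cyano group. The step drawn here, read from left to right, is a 1,3-dipolar cycloaddition of an organic azide to a cyano group. The azide `C[N:1]=[N+:9]=[N-:6]` is a chain of three nitrogen atoms: N1 is drawn neutral, N9 in the middle carries a formal positive charge, and N6 at the other end carries a formal negative charge and bears no substituent. Its partner `FC(F)(F)[C:5]#[N:7]` is a nitrile: C5 is bound to the trifluoromethyl carbon and, by a triple bond, to N7, a terminal nitrogen with no substituent. Two bonds form between the molecules: N1-C5 joins the methyl-bearing end of the azide to the nitrile carbon, and N6-N7 joins the unsubstituted end of the azide to the nitrile nitrogen. C5-N7 gives up its triple bond, and N9-N6, drawn double in the azide, becomes a bond of the new ring. The product is a neutral five-membered ring of four nitrogen atoms and one carbon, a tetrazole, with the formal charges gone, N1 bearing the methyl group and C5 the trifluoromethyl group. In the steps of this class two molecules meet at the saddle point; either barrier is a height above the separated molecules; energies, harmonic frequencies and geometries are from B3LYP-D3(BJ)/def2-SVP, each gas ideal, 1 atm, 298.15 K. To reach a free energy of activation the electronic barrier is corrected for zero-point energy, for thermal enthalpy and, through minus the temperature times its change, for entropy. This step's barrier goes from 12.3 kcal/mol in electronic energy to 25.0 kcal/mol in free energy: by +12.7 kcal/mol. Taken alone the entropy term amounts to +12.2 kcal/mol; joining two freely moving molecules into one unit at the saddle point trades translation and rotation for vibration. In the 31 steps counted for this class the median correction is +13.6 kcal/mol, four in five from +12.8 kcal/mol to +14.3 kcal/mol; this step's correction lies under that range. Add 13.6 kcal/mol to a further step's electronic barrier to estimate its barrier in free energy; of the class's counted steps at least four in five lay within the margin, 0.8 kcal/mol. The rule's answer for this step is 25.9 kcal/mol, the calculated barrier 25.0 kcal/mol; they part by 0.9 kcal/mol: outside the margin.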